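How far does the barrier of this hydrogen move depend on the kind of calculation, and what should I allow for on a next step like it?

Look at the drawing first, `O=C1C[C@@H:8]2[C@H]1[NH:5]2>>O=C1C[C-:8]2[C@H]1[NH2+:5]2`, and at what sits on the two reacting atoms: C8 bears H8, and its neighbour N5 bears a hydrogen of its own. A class here gathers steps in which the same bonds change; in this step a hydrogen-nitrogen bond forms and a carbon-hydrogen bond breaks; its fellow members are steps that start from one molecule, from two public data sets, recomputed here. The sorting looks at the changing bonds and at which of them share an atom, at nothing beyond in the molecule; the members hold up to 9 non-hydrogen atoms.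

The reactant is an uncharged bicyclic amine and ketone in one: a four-membered ring carrying the carbonyl group shares one carbon-carbon edge with a three-membered ring that holds the nitrogen. C8 is one of the two carbons on that edge. Beside H8 it bears a methylene group, which links it to the carbonyl carbon. The other carbon of the edge bears a single hydrogen and stands directly on the carbonyl carbon. N5 is bonded to both carbons of the edge. In this step H8 passes between two atoms that are already bonded to each other: the C8-H8 bond breaks and the N5-H8 bond forms. In the product, N5 bears two hydrogens and a formal positive charge, while C8 bears no hydrogen and carries a formal negative charge.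

Both barriers are electronic energies in the gas phase, counted from the minimum at the reactant end of the path, on geometries from B3LYP-D3(BJ)/def2-SVP. The barrier of this step: 66.7 kcal/mol at B3LYP-D3(BJ)/def2-SVP; 65.0 kcal/mol at ωB97M-V/def2-TZVP; the move, -1.7 kcal/mol. That move has a median of -0.8 kcal/mol in its class (223 steps computed alike) and runs from -2.2 kcal/mol to +1.9 kcal/mol in eight of ten: this step lies inside that span. Here the allowance outweighs the class's median move, -0.8 kcal/mol; take the barrier at B3LYP-D3(BJ)/def2-SVP of a next step computed alike and add the median of its class; the barrier at ωB97M-V/def2-TZVP should lie within 2.7 kcal/mol of that: of the steps counted, eight of ten or more bear that out. This step's own barriers, 66.7 kcal/mol at B3LYP-D3(BJ)/def2-SVP and 65.0 kcal/mol at ωB97M-V/def2-TZVP, differ by 1.7 kcal/mol; with the median added the sum reads 65.9 kcal/mol and misses by 0.9 kcal/mol: within the allowance. This step is one of the 223 steps counted.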